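How far apart do the two methylene ends of this chain stand at the saddle point of the ring closure? The step as drawn is `N#CC[C:1](/[CH:2]=[CH:8]\[CH:4]=[CH2:10])=[CH:9]/[CH:5]=[CH2:11]>>N#CC[C:1]1=[CH:2]/[CH:8]=[CH:4]\[CH2:10][CH2:11]/[CH:5]=[CH:9]\1`. One bond forms, C10-C11, and it joins the two methylene ends of the chain. The product holds a ring of eight carbon atoms. The cyanomethyl group sits on C1, an inner carbon of the chain, and stays outside the ring. The double bonds shift as well: C10-C4, C8-C2, C1-C9 and C5-C11 each drop to a single bond, while C4-C8, C2-C1 and C9-C5 each rise to a double bond. How far has the new bond come when the energy peaks, and how far have the shifting bonds moved? Does one end give electrons to the other as they meet?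

The saddle point, with a single imaginary frequency of 310i cm-1, shows a C10-C11 distance of 2.33 Å at the transition state, against a C10-C11 distance of 1.53 Å at the product end of the path. For the question of how far each bond has moved, the charges are IAO charges and the bond orders are of Wiberg's kind, in the IAO basis, at B3LYP-D3(BJ)/def2-SVP. The new bond carries a bond order of 0.30 for C10-C11 at the transition state, and C10-C11 has covered 28% of the way to its product bond order. The two outer double bonds of the chain show a bond order of 1.55 for C10-C4 and a bond order of 1.55 for C5-C11. Further inward, the structure has a bond order of 1.51 for C8-C2 and a bond order of 1.48 for C1-C9. The bonds drawn single in the chain show a bond order of 1.33 for C4-C8, a bond order of 1.31 for C2-C1 and a bond order of 1.33 for C9-C5. The saddle point is early.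

As for the two ends, the open chain carries -0.26 e on C10 at the reactant end of the path and -0.26 e on C11. The saddle point carries -0.24 e on C10 at the transition state and -0.24 e on C11.

What remains is the energy of the step. As drawn, from left to right, this step is an 8 pi electrocyclic ring closure of an octatetraene. The overall barrier would be counted from the lowest conformer of the tetraene; the reactant end of the computed path is a coiled form of the chain that lies above that conformer, so a height counted from that end is smaller and is not the overall barrier of the reaction. Unless something else is named, an energy here is an electronic energy at ωB97M-V/def2-TZVP on geometries from B3LYP-D3(BJ)/def2-SVP in the gas phase and a height is counted from the minimum at the reactant end of the path. The ring closure has a saddle point that lies 7.8 kcal/mol above the minimum at the reactant end of the path, in electronic energy at ωB97M-V/def2-TZVP//B3LYP-D3(BJ)/def2-SVP in the gas phase. The step ends with a -25.3 kcal/mol reaction energy between the minima at the two ends of the path, in electronic energy at ωB97M-V/def2-TZVP//B3LYP-D3(BJ)/def2-SVP in the gas phase.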